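Which bonds have to be made and broken in `C[N:5]=[N+:1]=[N-:6].CCC(=O)/[CH:7]=[CH:8]\C>>CCC(=O)[C@H:7]1[N:5](C)[N:1]=[N:6][C@H:8]1C`? As drawn, from left to right, this step is a 1,3-dipolar cycloaddition of an azide to an alkene. Two bonds form, N5-C7 and N6-C8. One molecule is methyl azide, a chain of three nitrogens: N5 carries the methyl group, N1 in the middle carries the formal plus charge, and N6 at the end carries the formal minus charge. The other is a ketone with a carbon-carbon double bond next to its carbonyl group. C7 carries one hydrogen and that carbonyl group, which has an ethyl group on its far side. C8 carries one hydrogen and a methyl group. The double bond C7-C8 is drawn cis, with the carbonyl group and the methyl group on one side of it. C7-C8 drops to a single bond, and N5-N1 drops to a single bond. In the product, a neutral five-membered ring of C7, N5, N1, N6 and C8, N1 and N6 share a double bond, and C7 and C8 are stereocentres as drawn. Each barrier stands above the separated molecules; nothing was optimised in a solvent model: the gas-phase geometries are kept, and the energy in such a model is computed on them as they are; the barriers told here are electronic energies, all at B3LYP-D3(BJ)/def2-SVP. The barrier of this step is 13.9 kcal/mol in the gas phase, 14.9 kcal/mol in a conductor-like polarizable continuum model of toluene, and the shift is +1.0 kcal/mol. With 759 steps of this class counted, the same change of medium shifts the barrier by +0.9 kcal/mol in the median, and by +0.4 kcal/mol to +1.6 kcal/mol in eight of ten; this step, itself counted, lies within that span. Where a further step of this class comes in, the barrier in the conductor-like model of toluene is estimated as the one in the gas phase plus 0.9 kcal/mol; the margin that goes with the estimate is 0.7 kcal/mol, the farthest that the span runs from its median; the margin speaks of the shift alone and leaves open whether the continuum model is right; with 0.7 kcal/mol of margin on 0.9 kcal/mol, eight cases of ten share the sign of the shift, while its size runs from +0.4 kcal/mol to +1.6 kcal/mol. For the step at hand, 13.9 kcal/mol plus 0.9 kcal/mol gives 14.8 kcal/mol; computed in the conductor-like model of toluene, the barrier is 14.9 kcal/mol, so that 0.1 kcal/mol lies between the two, inside the margin; with nothing added the gap would be 1.0 kcal/mol.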